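`COC(=O)OC(C)(C)[C:6]#[CH:8].C1CO[BH:3]O1`

The task is to follow this reaction bond by bond, and to state where its transition state lies and how high it stands.

The alkyne carries its triple bond between C6 and C8, at the end of the chain. C8 bears one hydrogen. C6 is bonded to a carbon with two methyl groups and an oxygen, and that oxygen belongs to a carbonate group that ends in a methyl group. The boron compound is a five-membered ring of one boron, two oxygens and two carbons. B3 is the boron of that ring; it has an oxygen on each side and bears H3.

As drawn, the reaction is `COC(=O)OC(C)(C)[C:6]#[CH:8].C1CO[BH:3]O1>>COC(=O)OC(C)(C)[C:6](=[CH2:8])[B:3]1OCCO1`.

As drawn, from left to right, this step is a hydroboration of an alkyne by a free monomeric borane, boron and hydrogen adding to one side over four centres.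

The two sides of the drawing tell which bonds must change. C6-B3 forms, C8-H3 forms, and B3-H3 breaks. H3 thus ends up on C8, which becomes a methylene end, and the boron ring ends up on C6, next to the carbon with the two methyl groups. The triple bond between C6 and C8 is drawn as a double bond on the product side. The carbonate group and the ring oxygens are drawn unchanged. The atoms to keep in view from here are B3, H3, C6 and C8.

Two conventions apply from here. The setting, unless another is named: electronic energy, B3LYP-D3(BJ)/def2-SVP, the gas phase, with a barrier measured from the complex of the two partners. Bond orders are Wiberg bond orders in the IAO basis and charges are IAO charges.

Along the path from the reactant end, the bonds to read are C6-B3, C8-H3 and B3-H3: 25% into the stretch of the path in which the bonds change, the electronic energy at B3LYP-D3(BJ)/def2-SVP in the gas phase stands at 25.7 kcal/mol above the complex of the two partners; C6-B3 is 2.19 Å long (bond order 0.21), C8-H3 is 2.18 Å long (0.01), B3-H3 is 1.21 Å long (0.89).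

Where does the transition state lie? The transition state is reached at 55% of the stretch of the path in which the bonds change.

How high does it stand? The calculation gives a barrier of 34.9 kcal/mol at B3LYP-D3(BJ)/def2-SVP in the gas phase, in electronic energy, above the complex of the two partners. Beside it stands a barrier of 36.0 kcal/mol at ωB97M-V/def2-TZVP//B3LYP-D3(BJ)/def2-SVP in the gas phase, in electronic energy, above the complex of the two partners.

Is this transition state early or late? At the transition state the three forming and breaking bonds stand, on average, at 34% of their change in bond order; under 40% counts as early and over 60% as late, so it is early; the per cent of the stretch measures something else, the place on the way.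

How do the two forming bonds, C6-B3 and C8-H3, compare at that point? At the transition state, C6-B3 is further along than C8-H3.

The path has a single stage.

What do C6-B3, C8-H3 and B3-H3 look like on the product side of the transition state? 99% into the stretch of the path in which the bonds change, the electronic energy at B3LYP-D3(BJ)/def2-SVP in the gas phase stands at 8.1 kcal/mol below the complex of the two partners; C6-B3 is 1.51 Å long (bond order 0.90), C8-H3 is 1.11 Å long (0.89), B3-H3 is 1.95 Å long (0.05).

From the point at 99% of that stretch the energy has 35.6 kcal/mol yet to fall to the minimum at the product end of the path. The step comes with a -43.7 kcal/mol reaction energy at B3LYP-D3(BJ)/def2-SVP in the gas phase, in electronic energy, between the minima at the two ends of the path.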